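Question: for the rearrangement `C[C:9]1(C)[CH2:8][C@@H:3]1[CH:7]=O>>C[C:9](C)([CH:7]=O)[CH:3]=[CH2:8]`, how high is the barrier, how long are C9-C7 and C9-C8 at the transition state, and where does that transition state lie between the two sides?

The forecaster thought at once of a formyl group shifting from one ring carbon to its neighbour as the three-membered ring opens. What the drawn structures show is this. The reactant `C[C:9]1(C)[CH2:8][C@@H:3]1[CH:7]=O` is a cyclopropane made of C3, C8 and C9. C9 carries two methyl groups, C8 is a methylene, and C3 carries the formyl carbon C7. In the product `[CH2:8]=[CH:3][C:9](C)(C)[CH:7]=O` the ring is gone. C9-C7 forms. C9-C8 breaks. C3-C7 breaks. C3-C8 rises to a double bond. The reacting atoms C3, C7, C8 and C9 make up a ring of four atoms at the saddle point.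

The forecaster reasoned that the two methyl groups on C9 would help the loosening of the ring bond at that carbon. It reasoned further that the carbonyl group would let C7 bridge the carbon it leaves and the carbon it joins. Even so, the forecaster expected an uncatalysed acyl shift with ring cleavage to demand much bond stretching with poor orbital overlap, so the barrier should be large. The forecaster pictured the forming bond and the breaking ring bond as each roughly midstream in its change, so the transition state should be central. Both distances were expected to be stretched beyond ordinary single bonds, with the forming contact guessed as the longer of the two.

The RGD1 data set gives the saddle point and the energies: electronic energies at B3LYP-D3/TZVP in the gas phase, each side as the set optimised it. Ours, on the set's geometries, are the bond orders (Wiberg, IAO basis) and the IAO charges, at B3LYP-D3(BJ)/def2-SVP. The set assigned the saddle point to this reaction with a trained classifier, and it reports no path followed from it at a DFT level.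

At the saddle point the calculation gives 1.72 Å for C9-C7 and 2.29 Å for C9-C8 and 1.50 Å for C3-C7 at the transition state. The bond orders belonging to this geometry include a bond order of 0.63 for C9-C7 and a bond order of 0.41 for C9-C8. For the bond that the formyl carbon gives up, the calculation gives a bond order of 0.90 for C3-C7, and for the coming double bond a bond order of 1.39 for C3-C8. On how far each bond has changed: C9-C7 has made 66% of its change in bond order, and C9-C8 has made 59% of its change in bond order. For the third bond, C3-C7 has made 15% of its change in bond order. Over all of them, on average the three forming and breaking bonds stand at 46% of their change in bond order. How evenly the changes are spread is expressed by a synchronicity of 0.66 at the transition state.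

Now the energies. The calculation gives a 74.9 kcal/mol barrier above the reactant. Between the two sides it gives a reaction energy that comes to -1.5 kcal/mol. For the back reaction it gives a reverse barrier above the product that comes to 76.4 kcal/mol.

The verdicts come item by item. On the barrier: the blind forecast of 48.0 kcal/mol for the barrier was 26.9 kcal/mol too low. On the forming bond: the blind forecast of 2.15 Å for C9-C7 at the transition state was 0.43 Å too long. On the breaking ring bond: the forecast of 2.05 Å for C9-C8 was 0.24 Å too short. On the position of the transition state: the blind forecast that the transition state would be central holds: the transition state is central.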